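We start with the structures as drawn, here the ethyl member: `CC[C:4]#[N+:5][CH2-:1].C[C:8]1=[CH:3]C(=O)OC1=O>>CC[C:4]1=[N:5][CH2:1][C@@H:3]2C(=O)OC(=O)[C@:8]12C`. C4 carries the ethyl group and is triple-bonded to N5, while C1 is the methylene end on the other side of N5. In the anhydride ring, C8 carries a methyl group and C3 carries one hydrogen. The partner in this pair is `[CH:4]#[N+:5][CH2-:1].C[C:8]1=[CH:3]C(=O)OC1=O>>C[C@@:8]12C(=O)OC(=O)[C@@H:3]1[CH2:1][N:5]=[CH:4]2`, and the one thing we have changed is the group on C4, now a hydrogen. Two bonds form, C4-C8 and C1-C3, while C8-C3 drops to a single bond and C4-N5 drops to a double bond. Our change sits directly on C4, an atom that gains a bond, and the new neighbour of C4 is C8, the carbon with the methyl group.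

Before any numbers, let us hear what one would expect from these drawings. The forecaster reasoned that the ethyl group would stabilise the nitrile ylide in its ground state, so that the barrier from the separated molecules would grow. An ethyl group on C4 should also meet the methyl group on C8 as that bond forms, and that meeting should cost energy at the transition state. A hydrogen on C4 should cost essentially nothing. The forecaster expected the hydrogen member to have the lower barrier, and it guessed a definite gap between the two members.

The ground rule for our energies: unless the sentence names something else, read every energy as electronic energy at ωB97M-V/def2-TZVP on geometries from B3LYP-D3(BJ)/def2-SVP in the gas phase and every barrier as measured from the separated molecules. On direction, the blind forecast that the hydrogen member would have the lower barrier does not hold: the barrier in electronic energy above the separated molecules at ωB97M-V/def2-TZVP//B3LYP-D3(BJ)/def2-SVP in the gas phase for the ethyl member, -6.0 kcal/mol, is lower than that for the hydrogen member, -1.3 kcal/mol. The blind forecast of 2.0 kcal/mol for the gap by which the hydrogen member would lie below the other, both barriers taken in electronic energy above the separated molecules at ωB97M-V/def2-TZVP//B3LYP-D3(BJ)/def2-SVP in the gas phase, came out 6.7 kcal/mol too large. Put as one difference, the barrier in electronic energy above the separated molecules at ωB97M-V/def2-TZVP//B3LYP-D3(BJ)/def2-SVP in the gas phase of the ethyl member lies 4.7 kcal/mol below that of the hydrogen member.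

Now we look at each transition state and take the bonds one at a time. Charges are IAO charges and bond orders are Wiberg bond orders in the IAO basis, at B3LYP-D3(BJ)/def2-SVP. We begin at the atom that carries the change, with the new bond C4-C8. At this bond, the share of its change in bond order that C4-C8 has made at the transition state of the ethyl member, 18%, is smaller than that at the transition state of the hydrogen member, 24%. Staying on the same carbon, the charge on C4 at the transition state of the hydrogen member, -0.07 e, is more negative than that at the transition state of the ethyl member, 0.09 e.

Now we walk over to the methylene end, where C1 bonds to C3. Here the charge on C1 at the transition state of the hydrogen member, -0.21 e, is more positive than that at the transition state of the ethyl member, -0.24 e. The two members are about the same in the share of its change in bond order that C1-C3 has made, the charge on C8 and the charge on C3, all at the transition state.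

We then ask how evenly each member makes its two new bonds. C4-C8 and C1-C3 are about equally far along at the transition state of the hydrogen member, and C4-C8 and C1-C3 are about equally far along at the transition state of the ethyl member. Along the reaction path, the transition state is early in both members. At the product end, the reaction energy in electronic energy between the separate, relaxed molecules of the two sides at ωB97M-V/def2-TZVP//B3LYP-D3(BJ)/def2-SVP in the gas phase for the ethyl member, -76.5 kcal/mol, is lower than that for the hydrogen member, -73.4 kcal/mol. Our board closes on a second pair of barriers: the barrier in electronic energy above the separated molecules at B3LYP-D3(BJ)/def2-SVP in the gas phase for the ethyl member, -10.0 kcal/mol, is lower than that for the hydrogen member, -4.2 kcal/mol.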